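The four-membered ring of `O=[C:8]1[CH:1]=[CH:5][C@:9]1(F)C1OCCO1` carries its substituents on a single carbon. C9 holds a fluorine atom and a five-membered ring with two oxygens, and it is bonded directly to the carbonyl carbon C8. C1 and C5, the other two ring atoms, each bear one hydrogen and share the double bond of the ring. The reaction as drawn is `O=[C:8]1[CH:1]=[CH:5][C@:9]1(F)C1OCCO1>>O=[C:8]=[CH:1]/[CH:5]=[C:9](/F)C1OCCO1`.

Which bonds have to change between the two sides? C8-C9 breaks. C8-C1 rises to a double bond, C5-C9 rises to a double bond, and C1-C5 drops to a single bond. The fluorine atom and the five-membered ring stay on C9, and the oxygen stays on C8. The step drawn here, read from left to right, is an electrocyclic ring opening of a cyclobutenone to a vinylketene.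

Where do the energies of this step come from? The saddle point and the minima on both sides were optimised at B3LYP-D3(BJ)/def2-SVP, and every other level named below is a single point on those structures. Barriers are counted from the reactant at its lowest located minimum; unless something else is named they are given in electronic energy, in the gas phase, at B3LYP-D3(BJ)/def2-SVP.

How high is the barrier at the level of the optimisation, and what is the energy of the whole step? The calculation gives a barrier in electronic energy above the reactant at its lowest located minimum at B3LYP-D3(BJ)/def2-SVP in the gas phase that comes to 24.2 kcal/mol. For the two sides it finds a -6.0 kcal/mol reaction energy in electronic energy between the separate, relaxed molecules of the two sides at B3LYP-D3(BJ)/def2-SVP in the gas phase.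

What does PBE0-D3(BJ)/def2-SVP give on the same structures? The step carries a barrier in electronic energy above the reactant at its lowest located minimum at PBE0-D3(BJ)/def2-SVP//B3LYP-D3(BJ)/def2-SVP in the gas phase that comes to 26.8 kcal/mol. Its two sides are separated by a -1.8 kcal/mol reaction energy in electronic energy between the separate, relaxed molecules of the two sides at PBE0-D3(BJ)/def2-SVP//B3LYP-D3(BJ)/def2-SVP in the gas phase. Going from B3LYP-D3(BJ)/def2-SVP to PBE0-D3(BJ)/def2-SVP//B3LYP-D3(BJ)/def2-SVP, in electronic energy in the gas phase, raises the barrier, counted from the reactant at its lowest located minimum, by 2.6 kcal/mol.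

What does ωB97X-D/def2-SVP give, with the basis set kept? Here the step has a barrier in electronic energy above the reactant at its lowest located minimum at ωB97X-D/def2-SVP//B3LYP-D3(BJ)/def2-SVP in the gas phase that comes to 29.4 kcal/mol. Its two sides are separated by a -1.0 kcal/mol reaction energy in electronic energy between the separate, relaxed molecules of the two sides at ωB97X-D/def2-SVP//B3LYP-D3(BJ)/def2-SVP in the gas phase. Going from B3LYP-D3(BJ)/def2-SVP to ωB97X-D/def2-SVP//B3LYP-D3(BJ)/def2-SVP, in electronic energy in the gas phase, raises the barrier, counted from the reactant at its lowest located minimum, by 5.2 kcal/mol.

What happens when the basis set is changed as well, at ωB97X-D/def2-TZVP? The calculation now has a barrier in electronic energy above the reactant at its lowest located minimum at ωB97X-D/def2-TZVP//B3LYP-D3(BJ)/def2-SVP in the gas phase that comes to 28.2 kcal/mol. Between the two sides stands a -1.5 kcal/mol reaction energy in electronic energy between the separate, relaxed molecules of the two sides at ωB97X-D/def2-TZVP//B3LYP-D3(BJ)/def2-SVP in the gas phase. Going from B3LYP-D3(BJ)/def2-SVP to ωB97X-D/def2-TZVP//B3LYP-D3(BJ)/def2-SVP, in electronic energy in the gas phase, raises the barrier, counted from the reactant at its lowest located minimum, by 4.0 kcal/mol.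

One level remains, and the same two questions go to it. The step there comes with a barrier in electronic energy above the reactant at its lowest located minimum at M06-2X/def2-TZVP//B3LYP-D3(BJ)/def2-SVP in the gas phase that comes to 27.3 kcal/mol. Its two sides are separated by a -3.9 kcal/mol reaction energy in electronic energy between the separate, relaxed molecules of the two sides at M06-2X/def2-TZVP//B3LYP-D3(BJ)/def2-SVP in the gas phase. Going from B3LYP-D3(BJ)/def2-SVP to M06-2X/def2-TZVP//B3LYP-D3(BJ)/def2-SVP, in electronic energy in the gas phase, raises the barrier, counted from the reactant at its lowest located minimum, by 3.1 kcal/mol.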